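The forecaster looked at these structures and saw a four-membered ring: `C[C:7]1=[CH:5][C:6](=O)[C@H:4]1C1CCCC1>>C/[C:7]([CH:5]=[C:6]=O)=[CH:4]\C1CCCC1`. That is my starting point as well.

The step drawn here, read from left to right, is an electrocyclic ring opening of a cyclobutenone to a vinylketene.

I read the atoms off the ring. C7 carries the methyl group and is drawn double to C5. C6 carries the carbonyl oxygen. C4 carries the cyclopentyl group and is bonded to both C6 and C7. C6-C4 breaks. No bond forms. C6-C5 rises to a double bond. C7-C4 rises to a double bond. C5-C7 drops to a single bond. I now have the whole change in front of me. Three questions remain for me: how high, how long, and what the saddle point looks like.

I take the height the forecaster's way. The forecaster reasoned that the ring carbonyl should ease the opening compared with a ring that lacks it. The forecaster reasoned that the breaking bond would lie next to the carbonyl carbon and that the oxygen should stabilise the developing ketene. The cyclopentyl group on C4 should rotate outward and should lower the barrier only modestly. The methyl group on C7 should have little effect. The forecaster concluded that these effects would give one definite barrier.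

For the geometry, the forecaster expected C6-C4 to be stretched well beyond a normal single bond at the saddle point. The forecaster judged that the bond would be only partly broken there, and that the product would lie well below the reactant. The forecaster concluded that the transition state would be central.

Now I turn to the calculation, one number at a time. I need a convention for the height. Barriers are counted from the reactant at its lowest located minimum; unless something else is named they are given in electronic energy with zero-point energy, in the gas phase, at ωB97M-V/def2-TZVP//B3LYP-D3(BJ)/def2-SVP.

The calculation gives a barrier of 27.0 kcal/mol in electronic energy with zero-point energy above the reactant at its lowest located minimum at ωB97M-V/def2-TZVP//B3LYP-D3(BJ)/def2-SVP in the gas phase. The blind forecast of 28.0 kcal/mol for the barrier in electronic energy with zero-point energy above the reactant at its lowest located minimum at ωB97M-V/def2-TZVP//B3LYP-D3(BJ)/def2-SVP in the gas phase was 1.0 kcal/mol too high, which counts as a hit.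

The product side comes next. I note a 0.5 kcal/mol reaction energy in electronic energy with zero-point energy between the separate, relaxed molecules of the two sides at ωB97M-V/def2-TZVP//B3LYP-D3(BJ)/def2-SVP in the gas phase. At this level the product lies higher than the forecaster guessed, not well below the reactant.

Now the bond that breaks. The optimised structures have C6-C4 at 1.57 Å at the reactant end of the path and C6-C4 at 2.11 Å at the transition state. The forecast of 2.08 Å for C6-C4 was 0.03 Å too short, which counts as a hit.

I want the electrons next. The bond orders are of Wiberg's kind, in the IAO basis and the charges are IAO charges, at B3LYP-D3(BJ)/def2-SVP.

On the ring carbon that bears the cyclopentyl group I find C4 with a charge of -0.16 e at the reactant end of the path and C4 with a charge of -0.22 e at the transition state. The carbonyl carbon has C6 with a charge of 0.37 e at the reactant end of the path and C6 with a charge of 0.38 e at the transition state.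

I stay at the saddle point for the bond orders. The breaking bond has a C6-C4 bond order of 0.43. The three others show a C6-C5 bond order of 1.35, a C7-C4 bond order of 1.31 and a C5-C7 bond order of 1.38.

How many stages does the path have? Along the path the bonds change in one stage.

How far has the breaking bond come? C6-C4 stands at 56% of its change in bond order at the transition state.

My last question is the look of the saddle point. The blind forecast that the transition state would be central holds: this is a central transition state.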